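Start with what you can read off the drawing, the groups on and next to the reacting atoms: `C[C:11]1=[CH:1][CH2:12][CH2:7][CH:4]=[C:13]1F.[CH:8]#[CH:3]>>C[c:11]1[cH:1][cH:12][cH:7][cH:4][c:13]1F.[CH2:8]=[CH2:3]`. The step drawn here, read from left to right, is a transfer of two hydrogens from a cyclohexadiene to an alkyne, drawn as one step. Which carbons give up the hydrogens? In the six-membered ring of `C[C:11]1=[CH:1][CH2:12][CH2:7][CH:4]=[C:13]1F` you find two neighbouring methylene carbons, C12 and C7. C12 carries H12 and C7 carries H7, and each of the two carries one further hydrogen and no other group. What stands next to them? Beside C12 stands C1, and beside C7 stands C4, each bearing one hydrogen. C1 is double-bonded to C11, which carries the methyl group, and C4 is double-bonded to C13, which carries the fluorine; C11 and C13 are joined by a single bond. And the other molecule? In `[CH:8]#[CH:3]` you have C8 and C3, joined by a triple bond, each with one hydrogen. Now take the changes bond by bond. Two bonds break, H12-C12 and C7-H7, and two bonds form, H12-C8 and H7-C3. What do you get? The new ring is a benzene ring, in which C12 and C7 each bear one hydrogen, and C8-C3 drops to a double bond, with two hydrogens on each of its carbons. Both barriers count from the separated molecules, at B3LYP-D3(BJ)/def2-SVP, with geometries and harmonic frequencies of that level, as ideal gases at 298.15 K and 1 atm each; in this class two molecules meet at the saddle point. Three terms lead from the electronic barrier to the free energy of activation: zero-point energy, thermal enthalpy, and minus the temperature times the entropy, each as a change. This step shows 23.0 kcal/mol as electronic barrier and 30.1 kcal/mol in free energy, hence a correction of +7.1 kcal/mol. By itself the entropy term is +10.7 kcal/mol: two molecules that moved freely are one unit at the saddle point, and that motion is now vibration. 46 steps of the class are counted: their median correction is +7.6 kcal/mol, and four of five run from +7.1 kcal/mol to +9.1 kcal/mol; this step's correction lies at the lower end of that range. A margin of 1.5 kcal/mol around the electronic barrier plus 7.6 kcal/mol took in at least four in five of these steps: keep it for a further step. Tried on this step: 23.0 kcal/mol and 7.6 kcal/mol add up to 30.6 kcal/mol; the calculation gives 30.1 kcal/mol: 0.5 kcal/mol off, inside the margin. On the same geometries the more reliable ωB97M-V/def2-TZVP gives this step an electronic barrier of 33.9 kcal/mol.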